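Look at the two partners as drawn: `C[C:1]1=[N+:3]([O-:2])CCC1` and `C/[CH:6]=[CH:7]\C=O`. On the cyclic partner, C1 carries a methyl group and sits in a five-membered ring with N3. N3 carries O2, and you can read off the formal charges: positive on N3, negative on O2. On the open-chain partner, a double bond joins C6 and C7; C6 carries a methyl group and C7 carries a formyl group. What do these two make? Here is the step: `C[C:1]1=[N+:3]([O-:2])CCC1.C/[CH:6]=[CH:7]\C=O>>C[C@@:1]12CCC[N:3]1[O:2][C@@H:7](C=O)[C@H:6]2C`. As drawn, from left to right, this step is a 1,3-dipolar cycloaddition of a nitrone to an alkene.

Which bonds change? Read the drawing. C1-C6 forms and O2-C7 forms, which makes two new bonds. C1-N3 drops to a single bond, and C6-C7 drops to a single bond. C1, C6, C7, O2 and N3 now make up a new ring of five atoms, and C1 and N3 belong to both rings. The saddle point you are looking at has the exo shape, and in it the carbonyl of the formyl group is s-cis to the reacting C6-C7 double bond.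

How high is that saddle point, then? And how far does the number differ from one level to another? You need the ground rules for the energies. Here the level is B3LYP-D3(BJ)/def2-SVP in the gas phase, energies are told in electronic energy and a barrier is measured from the separated molecules, save where something else is named. The saddle point and the minima on both sides were optimised there, and every other level you meet today is a single point on those structures. The atoms stay where they are, and only the level changes.

Take the shifts one at a time. What does B3LYP-D3(BJ)/6-31G(d) do to the barrier? With B3LYP-D3(BJ)/def2-SVP as the reference, B3LYP-D3(BJ)/6-31G(d)//B3LYP-D3(BJ)/def2-SVP moves the barrier, counted from the separated molecules, by no more than 0.4 kcal/mol, in electronic energy in the gas phase: the two values count as about the same. And B3LYP-D3(BJ)/def2-TZVP, what does that do? With B3LYP-D3(BJ)/def2-SVP as the reference, B3LYP-D3(BJ)/def2-TZVP//B3LYP-D3(BJ)/def2-SVP gives a barrier, counted from the separated molecules, that is 6.1 kcal/mol higher, in electronic energy in the gas phase. Now turn to ωB97X-D/6-311+G(d,p). With B3LYP-D3(BJ)/def2-SVP as the reference, ωB97X-D/6-311+G(d,p)//B3LYP-D3(BJ)/def2-SVP gives a barrier, counted from the separated molecules, that is 4.8 kcal/mol higher, in electronic energy in the gas phase.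

So what are the barriers themselves? Write them down in that same order of levels. Keeping the structures of the saddle point and of the minima on both sides as B3LYP-D3(BJ)/def2-SVP gave them, the barrier in electronic energy above the separated molecules in the gas phase is 8.1 kcal/mol at B3LYP-D3(BJ)/def2-SVP, 8.5 kcal/mol at B3LYP-D3(BJ)/6-31G(d), 14.2 kcal/mol at B3LYP-D3(BJ)/def2-TZVP and 12.9 kcal/mol at ωB97X-D/6-311+G(d,p).

What about the two ends of the step? You keep the four levels, and now you set the relaxed molecules of one side against those of the other. The calculation gives a reaction energy that comes to -20.5 kcal/mol in electronic energy between the separate, relaxed molecules of the two sides at B3LYP-D3(BJ)/def2-SVP in the gas phase. Next comes a reaction energy that comes to -21.9 kcal/mol in electronic energy between the separate, relaxed molecules of the two sides at B3LYP-D3(BJ)/6-31G(d)//B3LYP-D3(BJ)/def2-SVP in the gas phase. Then you have a reaction energy that comes to -14.0 kcal/mol in electronic energy between the separate, relaxed molecules of the two sides at B3LYP-D3(BJ)/def2-TZVP//B3LYP-D3(BJ)/def2-SVP in the gas phase. And you close with a reaction energy that comes to -24.5 kcal/mol in electronic energy between the separate, relaxed molecules of the two sides at ωB97X-D/6-311+G(d,p)//B3LYP-D3(BJ)/def2-SVP in the gas phase.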